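`C[O:3][C:5][CH2:8]c1ccccc1Cl`

H8-C5 has to form and H8-C8 has to break in `C[O:3][C:5][CH2:8]c1ccccc1Cl>>C[O:3]/[CH:5]=[CH:8]\c1ccccc1Cl`. The step drawn here, read from left to right, is a 1,2-shift of hydrogen in a singlet carbene.

The reactant is a neutral carbene with no formal charge on any atom. Its carbene carbon, C5, is drawn with two bonds: one to O3 and one to C8. C5 carries no hydrogen in this structure. O3 belongs to a methoxy group, and its second bond runs to a methyl carbon that has no label. C8 is a saturated carbon with four single bonds: to C5, to H8, to a second hydrogen and to a carbon of a six-membered benzene ring. That ring bears one chlorine atom, on the ring carbon next to the one bonded to C8, so the chlorine stands ortho to the chain. The list of changing bonds holds no bond of the ring and no bond to the chlorine, and the methyl carbon of the methoxy group has none either.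

H8 is the atom that changes partner, from C8 to C5, while the second hydrogen remains on C8. O3-C5 is drawn as a single bond on both sides of the arrow. C8-C5 is drawn as a single bond in the reactant and rises to a double bond in the product.

The product is an enol ether, and what is new in it is the H8-C5 bond and the double bond between C5 and C8. C5 now bears O3 and the former H8, and C8 bears the second hydrogen and the chlorinated ring. As drawn, the methoxy group and the ring stand on the same side of that double bond.

Counted from the reactant at its lowest located minimum; in this class one molecule passes through the saddle point; all at B3LYP-D3(BJ)/def2-SVP, geometries and harmonic frequencies too, as an ideal gas at 298.15 K and 1 atm. The Gibbs free energy of activation is the electronic barrier plus the changes in zero-point energy and thermal enthalpy, plus the entropy term, which is minus the temperature times the change in entropy. The barrier goes from 22.3 kcal/mol in electronic energy to 20.2 kcal/mol in free energy: by -2.1 kcal/mol. Over 117 counted reactions of the class: a median of -1.6 kcal/mol, -2.6 kcal/mol to -0.8 kcal/mol for four in five; here it lies inside that range. Among these reactions a correction of -1.6 kcal/mol brought the electronic barrier to the one in free energy, within a margin of 1.0 kcal/mol, in at least four cases in five. 22.3 kcal/mol less 1.6 kcal/mol leaves 20.7 kcal/mol; computed: 20.2 kcal/mol; the gap, 0.5 kcal/mol, lies inside the margin.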